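The bonds to be made and broken are read from the reaction as drawn, `O=[N+]([O-])/[CH:2]=[CH:8]/[CH2:7][B:6]1OCCO1>>O=[N+]([O-])[C@H:2]([CH:8]=[CH2:7])[B:6]1OCCO1`: B6-C2 forms and B6-C7 breaks. As drawn, from left to right, this step is a 1,3-borotropic shift of an allylboron compound. The reactant, `O=[N+]([O-])/[CH:2]=[CH:8]/[CH2:7][B:6]1OCCO1`, carries its boron atom B6 on the methylene carbon C7, and C7 is joined to the alkene carbon C8. C8 is doubly bonded to C2, and C2 bears the nitro group and one hydrogen. The double bond is drawn trans, with the nitro group on C2 and the boron-bearing carbon C7 on opposite sides of C8-C2. The boron atom sits in a five-membered ring of boron, two oxygen atoms and two methylene carbons, a cyclic boronic ester. B6 is bonded to these two oxygen atoms in both structures, and its third bond goes to one carbon: C7 in the reactant, C2 in the product. Seen from B6, the two ends of the carbon chain differ as drawn: C7 has two hydrogens and no other substituent, whereas C2 has one hydrogen and the nitro group. Along the chain C2, C8, C7, the double bond moves: C7-C8 rises to a double bond and C8-C2 drops to a single bond. The product, `[CH2:7]=[CH:8][C@H:2]([B:6]1OCCO1)[N+](=O)[O-]`, therefore has C7 as the terminal methylene of a vinyl group joined to C8. C7 keeps its two hydrogens and ends with no bond to boron. C8 keeps its single hydrogen and stands between the two ends in both structures. C2 now carries four different groups: the nitro group, B6, C8 and one hydrogen. It is a stereocentre, drawn with one configuration. The boron atom thus ends on the carbon that bears the nitro group. The nitro group keeps its drawn formal charges, positive on nitrogen and negative on one oxygen, and both structures are neutral overall. Reactant and product are isomers: no atom enters or leaves, and no hydrogen changes its carbon. At B3LYP-D3(BJ)/def2-SVP in the gas phase: electronic energies, counted from the minimum at the reactant end of the path; a bond's progress is the share made of its change in Wiberg bond order between the path's two ends. The step has a barrier of 41.9 kcal/mol and a reaction energy of +3.4 kcal/mol. At the saddle point B6-C2 measures 1.89 Å (bond order 0.44) and B6-C7 measures 1.92 Å (bond order 0.42). At the saddle point the two forming and breaking bonds have come 52% of their way on the mean; its class, 135 steps computed alike, has a median of 54%, with eight of ten from 49% to 59%: this step lies inside that span. Of these steps the half with a reaction energy of +4.5 kcal/mol or under has its saddle points at a median of 52%, the other half at 54%: 2 points apart, the less uphill half the less far along, but step by step the tie is weak (a correlation of +0.49 between reaction energy and progress; under +0.50): in this class the two halves do not part clearly; this step is of the less uphill half. Beside two other classes computed alike, from the most downhill on, each with its median reaction energy and the median of how far the bonds have come at its saddle points: 112 steps of the kind an addition of a singlet carbene to an alkyne (a cyclopropene forms): -65.7 kcal/mol, 25%; 62 steps of the kind a 1,3-dipolar cycloaddition of a nitrone to an imine: -12.4 kcal/mol, 44%; this step's own class, 135 steps: +4.5 kcal/mol, 54%. Eight of ten or more of the steps of this step's class keep within 5 points of its median; allow for as much on a next step of the class.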